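Bonds to make and break in `COC/[C:6](C)=[S+:5]/[O-:2].FC(F)(F)[C:7]#[C:1]C(F)(F)F>>COC[C@@:6]1(C)[S:5][O:2][C:1](C(F)(F)F)=[C:7]1C(F)(F)F`: C6-C7 and O2-C1 are the two that form, and no bond breaks outright.

The step drawn here, read from left to right, is a 1,3-dipolar cycloaddition of a sulfine (a thiocarbonyl oxide) to an alkyne.

Now atom by atom. The sulfine `COC/[C:6](C)=[S+:5]/[O-:2]` is a chain of three atoms, C6, S5, O2, drawn with a double bond C6-S5, a plus charge on S5 and a minus charge on O2. C6 is the carbon end of that chain and carries two groups, a methyl group and a methoxymethyl group, whose ether oxygen stands one carbon away from C6. O2 is the other end and is bonded to S5 alone. The alkyne `FC(F)(F)[C:7]#[C:1]C(F)(F)F` is a pair of carbons, C7 triple-bonded to C1, and each of these carbons bears one trifluoromethyl group. Its two ends are the same as drawn, and the labels say which end meets which atom of the sulfine: C7 goes to C6, C1 goes to O2. None of C6, C7 and C1 carries a hydrogen.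

The product is `COC[C@@:6]1(C)[S:5][O:2][C:1](C(F)(F)F)=[C:7]1C(F)(F)F`. Its ring runs C6, S5, O2, C1, C7 and back to C6. C6-S5 drops to a single bond. C7-C1 drops to a double bond. The drawn charges on S5 and O2 are gone. S5-O2 is a single line on both sides of the arrow. C6 now has four different neighbours, S5, C7, the methyl group and the methoxymethyl group, and it is drawn as a stereocentre. C1 ends up bonded to O2, C7 and its trifluoromethyl group. C7 ends up bonded to C6, C1 and its trifluoromethyl group. Both trifluoromethyl groups therefore stand on the ring double bond, and S5 has C6 and O2 as its two neighbours.

Both new bonds are made in the same step. At the saddle point the reacting atoms form a ring of five atoms: C6, S5, O2, C1, C7. How far have C6-C7 and O2-C1 come at that point?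

A bond's progress is the share made of its change in Wiberg bond order from end to end of the path; the energies, electronic, in the gas phase, at B3LYP-D3(BJ)/def2-SVP, count from the complex of the two partners. The step has a barrier of 13.1 kcal/mol and a reaction energy of -58.4 kcal/mol. The saddle point in numbers: C6-C7 2.49 Å (bond order 0.22) and O2-C1 1.95 Å (bond order 0.38). At the saddle point the two forming bonds have come 28% of their way on the mean; its class, 405 steps computed alike, has a median of 30%, with eight of ten from 28% to 31%: this step lies at the lower edge of that span. Cut in two at their median reaction energy, -57.5 kcal/mol, these steps part so: the more downhill half has its saddle points at a median of 29%, the other half at 30%: in this class the two halves do not part clearly; this step is of the more downhill half. Three classes computed alike, in the order of their median reaction energies, each with that median and with the median of how far the bonds have come at its saddle points: this step's own class, 405 steps: -57.5 kcal/mol, 30%; 434 steps of the kind a 1,3-dipolar cycloaddition of an azide to an alkene: -21.0 kcal/mol, 35%; 509 steps of the kind a Cope rearrangement: -2.0 kcal/mol, 49%. The def2-SVP basis is too small for the bonds of oxidised sulfur. On the same geometries the more reliable ωB97M-V/def2-TZVP gives this step a barrier of 19.2 kcal/mol and a reaction energy of -50.8 kcal/mol. At ωB97M-V/def2-TZVP the median reaction energy for this step's class would be about -50 kcal/mol in place of -57.5 kcal/mol.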